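`O=[C:5]1[CH:1]=[C:9](c2ccccc2)[C@H:4]1C(F)(F)F>>O=[C:5]=[CH:1]/[C:9](c1ccccc1)=[CH:4]/C(F)(F)F`

`COC[C@@H:4]1[C:5](=O)[CH:1]=[C:9]1c1ccccc1>>COC/[CH:4]=[C:9](\c1ccccc1)[CH:1]=[C:5]=O`

The two reactions shown share their class: either one, taken from left to right as drawn, is an electrocyclic ring opening of a cyclobutenone to a vinylketene.

The single change between the two structures is the group on C4: the trifluoromethyl member carries a trifluoromethyl group there, the methoxymethyl member a methoxymethyl group. On the left-hand side of each reaction stands a four-membered carbon ring made up of C5, C1, C9 and C4. C5 is the carbonyl carbon of the ring ketone, C1 bears one hydrogen and is double-bonded to C9, C9 carries the phenyl ring, and C4 is a stereocentre with one hydrogen, bonded to both C9 and C5. On the right-hand side of each reaction stands an open chain: oxygen is double-bonded to C5, C5 is double-bonded to C1, C1 is single-bonded to C9, and C9 is double-bonded to C4. The same bonds change in both reactions. C5-C4 breaks, and the ring is lost. C5-C1 rises to a double bond, C9-C4 rises to a double bond, and C1-C9 drops to a single bond. On each side the changed group stands directly on C4, an atom whose bonds change. On the left-hand side, C4 is a ring atom and one end of C5-C4. On the right-hand side, C4 is the end of the chain and one end of the C9-C4 double bond.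

Gas phase and electronic energy are common to the four reaction energies; at neither level is a structure relaxed again: reactants and products stand as optimised at B3LYP-D3(BJ)/def2-SVP; reaction energies are ranked with their signs, the more negative being the lower, and not ranked at 1.0 kcal/mol or less apart; both reaction energies are defined alike: the difference between the reactant and the product, each at its lowest located minimum, with the left-hand side subtracted. For the reaction energy at M06-2X/def2-TZVP the calculation returns 2.7 kcal/mol for the trifluoromethyl member and 0.8 kcal/mol for the methoxymethyl member: the methoxymethyl member is lower in reaction energy by 1.9 kcal/mol. The reaction energies at ωB97M-V/def2-TZVP are 4.4 kcal/mol (the trifluoromethyl member) and 2.9 kcal/mol (the methoxymethyl member): the methoxymethyl member is lower in reaction energy by 1.5 kcal/mol. Subtracting the trifluoromethyl member's reaction energy from the methoxymethyl member's gives the energy of a formal exchange: the methoxymethyl member's reaction forwards, the trifluoromethyl member's backwards. From M06-2X/def2-TZVP to ωB97M-V/def2-TZVP, +1.7 kcal/mol is the shift of the trifluoromethyl member's reaction energy and +2.1 kcal/mol that of the methoxymethyl member's; with its sign, the difference is -1.9 kcal/mol before and -1.5 kcal/mol after the change, 0.4 kcal/mol apart. The count for this class covers 350 pairs built from 307 reactions: one reaction energy shifts by 2.4 kcal/mol and a pair's difference by 0.3 kcal/mol (median sizes); in eight pairs out of ten the difference changes by 0.6 kcal/mol at most; a lower member can be named at M06-2X/def2-TZVP in 247 pairs: at ωB97M-V/def2-TZVP the same member is lower in 229, the other in none, and the call is too close in 18; this pair was itself counted. In the case of one more pair from this class, take the difference as it stands at M06-2X/def2-TZVP and use that value at ωB97M-V/def2-TZVP: eight pairs out of ten stay within 0.6 kcal/mol; in 229 of the 247 ranked pairs the lower member stays the same; for a single reaction energy the median shift is 2.4 kcal/mol, two times the difference's 0.3 kcal/mol or more; the 0.6 kcal/mol reflects how the differences scatter, not how accurate either level is. This pair: a change of 0.4 kcal/mol in the difference, within the 0.6 kcal/mol that covers eight pairs in ten; and the methoxymethyl member keeps the lower reaction energy from M06-2X/def2-TZVP to ωB97M-V/def2-TZVP.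

How often such an estimate holds was counted on some computed cases of the class; for further cases it may hold less often.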